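Drawing first, before anything else: `CC(C)(C)Oc1ccc[c:4](-[c:7]2[n:2][o:6][c:8](=O)[o:5]2)c1>>CC(C)(C)Oc1ccc[c:4]([N:2]=[C:7]=[O:5])c1.O=[C:8]=[O:6]`. On the left, C4 is an aryl carbon, with a tert-butoxy group meta to it on the benzene ring. C4 is bonded to C7, and C7 belongs to a five-membered ring of C7, N2, O6, C8 and O5. Inside that ring, C7 is flanked by N2 and O5, N2 is bonded to O6, and C8 sits between the two ring oxygens and carries a carbonyl oxygen outside the ring. On the right, the aryl group sits on nitrogen, and carbon dioxide has left.

Reading across the arrow, C4-C7 breaks and C4-N2 forms, so the aryl group changes its partner from carbon to nitrogen. N2-O6 breaks and C8-O5 breaks, so the ring opens in two places. C7-O5 rises to a double bond, and O6-C8 rises to a double bond.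

The step drawn here, read from left to right, is a loss of carbon dioxide from a dioxazolone to an isocyanate (the Lossen type).

The saddle point and the minima on both sides were optimised at B3LYP-D3(BJ)/def2-SVP. Every other level here is a single point on these geometries. Open questions for later me: how high is the saddle point above the reactant, what does each level make of that barrier, what reaction energy comes with each level, and how far does each level sit from the geometry's own?

Unless something else is named, an energy here is an electronic energy at B3LYP-D3(BJ)/def2-SVP in the gas phase, and a barrier is counted from the reactant at its lowest located minimum.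

Start with the level of the geometries, where the calculation finds a barrier of 41.9 kcal/mol in electronic energy above the reactant at its lowest located minimum at B3LYP-D3(BJ)/def2-SVP in the gas phase. The same functional on another basis set yields a barrier of 37.5 kcal/mol in electronic energy above the reactant at its lowest located minimum at B3LYP-D3(BJ)/def2-TZVP//B3LYP-D3(BJ)/def2-SVP in the gas phase. Now a change of functional, and on the same geometries the result is a barrier of 49.1 kcal/mol in electronic energy above the reactant at its lowest located minimum at ωB97X-D/def2-SVP//B3LYP-D3(BJ)/def2-SVP in the gas phase. That functional on a different basis set comes out at a barrier of 43.0 kcal/mol in electronic energy above the reactant at its lowest located minimum at ωB97X-D/6-311+G(d,p)//B3LYP-D3(BJ)/def2-SVP in the gas phase. The remaining functional in these notes, with its own basis set, comes to a barrier of 52.4 kcal/mol in electronic energy above the reactant at its lowest located minimum at M06-2X/6-31G(d)//B3LYP-D3(BJ)/def2-SVP in the gas phase.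

Now the two ends of the step, in the same order of levels. Between the two sides the calculation has a -40.8 kcal/mol reaction energy in electronic energy between the separate, relaxed molecules of the two sides at B3LYP-D3(BJ)/def2-SVP in the gas phase. Next come a -44.8 kcal/mol reaction energy in electronic energy between the separate, relaxed molecules of the two sides at B3LYP-D3(BJ)/def2-TZVP//B3LYP-D3(BJ)/def2-SVP in the gas phase and a -40.2 kcal/mol reaction energy in electronic energy between the separate, relaxed molecules of the two sides at ωB97X-D/def2-SVP//B3LYP-D3(BJ)/def2-SVP in the gas phase. The list closes with a -45.0 kcal/mol reaction energy in electronic energy between the separate, relaxed molecules of the two sides at ωB97X-D/6-311+G(d,p)//B3LYP-D3(BJ)/def2-SVP in the gas phase and a -33.2 kcal/mol reaction energy in electronic energy between the separate, relaxed molecules of the two sides at M06-2X/6-31G(d)//B3LYP-D3(BJ)/def2-SVP in the gas phase.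

Back to the saddle point, for the shifts against the geometry's own level, once more in the same order. Basis set on the same functional: going from B3LYP-D3(BJ)/def2-SVP to B3LYP-D3(BJ)/def2-TZVP//B3LYP-D3(BJ)/def2-SVP, in electronic energy in the gas phase, lowers the barrier, counted from the reactant at its lowest located minimum, by 4.4 kcal/mol. For the change of functional, going from B3LYP-D3(BJ)/def2-SVP to ωB97X-D/def2-SVP//B3LYP-D3(BJ)/def2-SVP, in electronic energy in the gas phase, raises the barrier, counted from the reactant at its lowest located minimum, by 7.2 kcal/mol. Adding the change of basis set to that, going from B3LYP-D3(BJ)/def2-SVP to ωB97X-D/6-311+G(d,p)//B3LYP-D3(BJ)/def2-SVP, in electronic energy in the gas phase, raises the barrier, counted from the reactant at its lowest located minimum, by 1.1 kcal/mol. And for the remaining level, going from B3LYP-D3(BJ)/def2-SVP to M06-2X/6-31G(d)//B3LYP-D3(BJ)/def2-SVP, in electronic energy in the gas phase, raises the barrier, counted from the reactant at its lowest located minimum, by 10.5 kcal/mol.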